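`CCOc1cccc([C:7]#[N+:1][S-:4])c1.[CH:2]#[CH:8]`

Take the bonds C7-C2 and S4-C8: those are the two that have to be made here, and you can find all four atoms in the reaction as drawn: `CCOc1cccc([C:7]#[N+:1][S-:4])c1.[CH:2]#[CH:8]>>CCOc1cccc(-[c:7]2[n:1][s:4][cH:8][cH:2]2)c1`. As drawn, from left to right, this step is a 1,3-dipolar cycloaddition of a nitrile sulfide to an alkyne.

What are you looking at on the left? The first molecule has a chain of three atoms, C7, N1 and S4, attached to a benzene ring. C7 is joined to N1 by a triple bond, and N1 is joined to S4 by a single bond. N1 carries a formal positive charge and S4 a formal negative charge, so the molecule as a whole is neutral. C7 bears no hydrogen; its other neighbour is a carbon of the benzene ring. What else sits on that ring? An ethoxy group, meta to the ring carbon that bears C7.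

The second molecule is acetylene: C2 and C8 are joined by a triple bond, and each bears one hydrogen and nothing else. The two carbons are alike as drawn, so this partner has no substituent to tell them apart.

What has to change? C7 and S4, the two ends of the chain, each take on one carbon of the alkyne: C7 bonds to C2, and S4 bonds to C8. C7-N1 is a triple bond on the left and a ring bond on the right, and the same goes for C2-C8. Nothing on the drawn list breaks outright.

New on the right is a five-membered ring of C7, N1, S4, C8 and C2, in which N1 and S4 carry no formal charge, and C7 bears the ethoxyphenyl group.

Barriers from the separated molecules, in electronic energy, in the gas phase, on geometries optimised at B3LYP-D3(BJ)/def2-SVP.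

13.8 kcal/mol at B3LYP/def2-SVP, 7.3 kcal/mol at B3LYP-D3(BJ)/def2-SVP: this step's barrier moves by -6.5 kcal/mol between the two.

The class's own record, 298 steps computed alike: a median move of -8.1 kcal/mol, eight of ten from -10.0 kcal/mol to -6.1 kcal/mol: this step lies inside that span.

What to allow for on a next step of this class computed alike: 2.0 kcal/mol around the barrier at B3LYP/def2-SVP with the class's median added, as in eight of ten or more of these steps.

For this step too the sum came within the allowance: 5.7 kcal/mol, 1.6 kcal/mol from its barrier at B3LYP-D3(BJ)/def2-SVP.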